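We start at the reactant end of the path, with the whole step written out on the board: `C[C:6](C)(c1cccc(F)c1)[C:7](=[O:8])[N-:2][Cl:1]>>C[C:6](C)(c1cccc(F)c1)[N:2]=[C:7]=[O:8].[Cl-:1]`. As drawn, from left to right, this step is a Hofmann rearrangement of an N-haloamide anion to an isocyanate and a halide ion.

Let us read the left side slowly. C6 carries two methyl groups and a benzene ring that bears one fluorine atom, and C6 is joined to the carbonyl carbon C7, which holds O8. C7 is joined in turn to N2, the atom with the formal negative charge, and N2 holds Cl1. Now the right side. C6 is joined to N2, C7 stands between N2 and O8 with a double bond to each, and Cl1 stands apart as a chloride ion with the charge. The two methyl groups and the ring stay on C6 on both sides of the arrow, and O8 stays on C7. So we can name the bonds that must change as drawn: C6-N2 forms, C6-C7 breaks and N2-Cl1 breaks. C7-N2 rises to a double bond. We keep two matters open as we walk along the path: where the transition state stands, and the order in which these bonds move.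

Two conventions go on the board now. Unless something else is named, an energy here is an electronic energy at B3LYP-D3(BJ)/ma-def2-SVP (with p functions on hydrogen) in a conductor-like polarizable continuum model of water and a barrier is counted from the minimum at the reactant end of the path; the geometries were optimised in that medium too. By bond order is meant the Wiberg bond order in the IAO basis.

We look at the atoms C6, N2 and Cl1. 26% of the way along the stretch of the path in which the bonds change, the electronic energy at B3LYP-D3(BJ)/ma-def2-SVP (with p functions on hydrogen) in a conductor-like polarizable continuum model of water lies 12.4 kcal/mol above the minimum at the reactant end of the path; C6-N2 measures 2.28 Å (bond order 0.14), C6-C7 measures 1.76 Å (0.61), N2-Cl1 measures 2.30 Å (0.47).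

Where does the transition state lie? The transition state comes at 31% of the stretch of the path in which the bonds change. How high does the path climb there? The calculation gives a barrier of 12.9 kcal/mol in electronic energy above the minimum at the reactant end of the path at B3LYP-D3(BJ)/ma-def2-SVP (with p functions on hydrogen) in a conductor-like polarizable continuum model of water. Beside it we set a barrier of 21.7 kcal/mol in electronic energy above the minimum at the reactant end of the path at ωB97M-V/def2-TZVP//B3LYP-D3(BJ)/ma-def2-SVP (with p functions on hydrogen) in a conductor-like polarizable continuum model of water.

How far have the bonds come at that point? At the transition state the three forming and breaking bonds stand, on average, at 40% of their change in bond order; under 40% counts as early and over 60% as late, so it is central; the per cent of the stretch measures something else, the place on the way. And how does N2-Cl1 stand against C6-N2 and C6-C7 there? At the transition state, C6-N2 is less advanced than N2-Cl1. N2-Cl1 is further along than C6-C7 at the transition state.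

Do the bonds change together or one after the other? Along the path C6-N2 lags behind N2-Cl1, and along the path C6-C7 changes before C6-N2. Along the path the bonds change in one stage. We can mark each bond on the stretch. N2-Cl1 has made half of its change by 27% of the stretch of the path in which the bonds change, C6-C7 has made half of its change by 35% of that stretch, and C6-N2 has made half of its change by 61% of that stretch.

Now we turn to C6-N2, C6-C7 and N2-Cl1 once more. 100% of the way along the stretch of the path in which the bonds change, the electronic energy at B3LYP-D3(BJ)/ma-def2-SVP (with p functions on hydrogen) in a conductor-like polarizable continuum model of water lies 32.7 kcal/mol below the minimum at the reactant end of the path; C6-N2 measures 1.54 Å (bond order 0.84), C6-C7 measures 2.21 Å (0.04), N2-Cl1 measures 3.15 Å (0.01). From the point at 100% of that stretch the energy has 14.5 kcal/mol yet to fall to the minimum at the product end of the path. The step has a reaction energy that comes to -47.2 kcal/mol in electronic energy between the minima at the two ends of the path at B3LYP-D3(BJ)/ma-def2-SVP (with p functions on hydrogen) in a conductor-like polarizable continuum model of water. B3LYP-D3(BJ)/ma-def2-SVP puts this step's reaction energy too low: on the same geometries ωB97M-V/def2-TZVP gives -39.3 kcal/mol.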